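How high is the barrier for joining these two molecules? The step as drawn is `N(c1sc(SC[CH:6]=[CH2:5])nn1)C(=O)Nc1ccc(cc1)Cl.[C:1](c1ccc(cc1)F)#[N+:4][O-:7]>>c1(F)ccc([C:1]2[CH2:5][C@H:6]([O:7][N:4]=2)CSc2sc(nn2)NC(Nc2ccc(cc2)Cl)=O)cc1`. The reaction is a cycloaddition of a nitrile oxide to a terminal alkene.

Begin with the partners. In the substrate, C5 and C6 are the two alkene carbons. C5 is the terminal methylene and carries only hydrogens, while C6 carries the methylene group that links the alkene to sulfur. That sulfur sits on a five-membered ring with two nitrogens and a second sulfur, and a urea chain with a chlorophenyl group hangs from the other ring carbon. In the fluorophenyl nitrile oxide, C1 bears the aryl ring and is triple-bonded to N4, which has a formal positive charge, and O7 carries a formal negative charge.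

Now the bonds. C5-C1 forms and C6-O7 forms, so the carbon of the nitrile oxide goes to the terminal alkene carbon and its oxygen goes to the inner one. C5-C6 becomes single. In the product, C1-N4 is drawn as a double bond and N4-O7 as a single bond. The product holds a new five-membered ring with one oxygen and one nitrogen in it.

How far apart are the reacting atoms at the transition state? How much bond is there between them? Which partner gives electrons to the other? The origin of both energies and geometries is the neural network potential OrbMol v2. The potential approximates ωB97M-V/def2-TZVPD. Geometries and energies both include a correction from a small network taught on related steps at the potential's target DFT level.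

The saddle point has lengths of 2.17 Å for C5-C1 and 2.28 Å for C6-O7 at the transition state. Against those stand C5-C1 measuring 1.50 Å at the product end of the path and C6-O7 measuring 1.45 Å in the path's last minimum.

In what comes next, GFN2-xTB supplied charges and Wiberg bond orders. The two new bonds carry a bond order of 0.28 for C5-C1 at the transition state and a bond order of 0.19 for C6-O7. In the reactants, C5-C6 is drawn as a double bond and C1-N4 as a triple bond. Those bonds and N4-O7 show a bond order of 1.68 for C5-C6 at the saddle, a bond order of 2.04 for C1-N4 and a bond order of 1.40 for N4-O7.

As for the electrons, the substrate has given up electron density at the saddle point, and the fluorophenyl nitrile oxide has taken up electron density at the transition state.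

That leaves the opening question. For the energies, barriers count from the two partners' complex, in gas-phase electronic energy. Joining these two molecules costs a barrier that comes to 18.6 kcal/mol. For the product side, the computation gives an energy change of -45.2 kcal/mol between the minima at either end. The start is one located arrangement of the partners, in one conformer, which need not be the lowest.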